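`O=c1o[c:6](C(F)(F)F)[cH:2][cH:9][cH:7]1.FC(F)(F)[C:1]#[CH:10]>>O=C1O[C@:6]2(C(F)(F)F)[CH:2]=[CH:9][C@H:7]1[C:1](C(F)(F)F)=[CH:10]2`

`CO[c:6]1[cH:2][cH:9][cH:7]c(=O)[o:5]1.FC(F)(F)[C:1]#[CH:10]>>CO[C@:6]12[CH:2]=[CH:9][C@H:7](C(=O)[O:5]1)[C:1](C(F)(F)F)=[CH:10]2`

As drawn, from left to right, either reaction is a Diels-Alder reaction of a 2-pyrone with an alkyne.

What stays the same in both reactions is the alkyne and the frame of the pyrone. The alkyne carries a trifluoromethyl group on C1 and a hydrogen on C10. The pyrone is a ring made up of a carbonyl carbon, a ring oxygen and the carbons C6, C2, C9 and C7. C6 is bonded to the ring oxygen, C7 to the carbonyl carbon, and C2, C9 and C7 each bear a hydrogen. These four carbons are the diene, with C6 and C7 as its ends.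

In the trifluoromethyl member and the methoxy member alike, two bonds form: C7-C1 and C6-C10. As drawn, no bond breaks. The C1-C10 triple bond becomes a double bond. C2-C6 drops to a single bond, C7-C9 drops to a single bond, and C9-C2 rises to a double bond.

The one group that is changed sits directly on C6, an atom that gains a bond. It is a trifluoromethyl group in the trifluoromethyl member and a methoxy group, attached through its oxygen, in the methoxy member.

Each product is a bicyclic lactone with C6 and C7 as bridgeheads. Three bridges of two atoms link them: C2 and C9, C10 and C1, and the ring oxygen with the carbonyl carbon.

At 1.0 kcal/mol or less a gap counts as too close to call; the geometries come from the gas phase for both media; the kind of energy and the level stay the same throughout: electronic energy, at B3LYP-D3(BJ)/def2-SVP; for either member a barrier is the height above the separated molecules.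

The barriers in the gas phase are 15.1 kcal/mol for the trifluoromethyl member and 16.4 kcal/mol for the methoxy member: the trifluoromethyl member has the lower barrier, by 1.3 kcal/mol.

The trifluoromethyl member comes to a barrier of 15.8 kcal/mol in a conductor-like polarizable continuum model of toluene, the methoxy member to one of 16.8 kcal/mol; with 1.0 kcal/mol between the two, the barriers are too close to call.

With the change of medium the trifluoromethyl member's barrier moves by +0.7 kcal/mol and the methoxy member's by +0.4 kcal/mol; the gap, the methoxy member's barrier less the trifluoromethyl member's, goes from +1.3 kcal/mol to +1.0 kcal/mol: a move of 0.3 kcal/mol.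

With 533 pairs of 315 reactions of this class counted, by size, the median move is 0.7 kcal/mol for a barrier and 0.2 kcal/mol for a gap, and eight gaps of ten move by 0.5 kcal/mol or less; where the gap is called in the gas phase, in 344 pairs, the order holds in the conductor-like model of toluene in 320, turns in none and is too close to call in 24; the count takes in this pair too.

Where a further pair of the class comes in, the gap in the conductor-like model of toluene is usually found within 0.5 kcal/mol of the gap in the gas phase; a barrier by itself moves by 0.7 kcal/mol in the median, at least twice as far as a gap (0.2 kcal/mol); none of these numbers says how accurate the continuum model is.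

For this pair the gap's move is 0.3 kcal/mol: within the 0.5 kcal/mol that covers eight cases of ten; the trifluoromethyl member has the lower barrier in the gas phase; in the conductor-like model of toluene the two are too close to call.

How often such an estimate holds was counted on some computed cases of the class; for further cases it may hold less often.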